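Which atoms of these two molecules end up bonded to each other, and what does each reacting atom carry on the product side?

Start with the drawing and with what sits at its reacting atoms: `COC(=O)[N-:3][N+:1](C)=[CH2:9].FC(F)(F)C[C:4]#[CH:8]>>COC(=O)[N:3]1[N:1](C)[CH2:9][C:4](CC(F)(F)F)=[CH:8]1`. As drawn, from left to right, this step is a 1,3-dipolar cycloaddition of an azomethine imine to an alkyne.

In the azomethine imine, N3 carries a formal negative charge and a methoxycarbonyl group, attached through its carbonyl carbon. Its neighbour N1 carries a formal positive charge and a methyl group. A double bond joins N1 to C9, a methylene end that bears two hydrogens. The alkyne has a terminal carbon, C8, with a single hydrogen on it. The other alkyne carbon, C4, carries a methylene group, and that methylene group bears a trifluoromethyl group.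

Now read the product side. C9-C4 is a new bond, so the methylene end of the azomethine imine is joined to the substituted alkyne carbon. N3-C8 is the other new bond, and it joins the nitrogen bearing the methoxycarbonyl group to the terminal alkyne carbon. C9-N1 drops to a single bond, and C4-C8 goes from a triple bond to a double bond. The formal charges on N1 and N3 are gone, and the product is a neutral molecule.

The product contains a five-membered ring in which two nitrogen atoms are neighbours. At the new double bond, C4 has three carbon neighbours, while C8 has a nitrogen, a carbon and its hydrogen.

A reaction energy is the difference between the separate, relaxed molecules of the two sides; electronic energies in the gas phase are used throughout; both levels are run on one set of geometries, from B3LYP-D3(BJ)/def2-SVP.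

From B3LYP-D3(BJ)/def2-SVP to ωB97M-V/def2-TZVP this step's reaction energy goes from -70.5 kcal/mol to -68.3 kcal/mol; that is a shift of +2.2 kcal/mol.

Over 448 counted steps of this class, the median shift is +1.9 kcal/mol and eight of ten fall between +0.8 kcal/mol and +3.0 kcal/mol; among those counted, this step lies inside that span.

For a further step in this class, add 1.9 kcal/mol to the value at B3LYP-D3(BJ)/def2-SVP, and the result estimates that step's reaction energy at ωB97M-V/def2-TZVP, usually to within 1.1 kcal/mol, as far as that span reaches from the median; such a margin covers the move from one level to the other and says nothing of the error left at the second; in this class the margin exceeds half of the median shift (1.1 kcal/mol against 1.9 kcal/mol): eight of ten counted steps shift the same way, by anything from +0.8 kcal/mol to +3.0 kcal/mol, so the rule gives the direction rather than the size.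

This step by the rule: -70.5 kcal/mol plus 1.9 kcal/mol comes to -68.6 kcal/mol; at ωB97M-V/def2-TZVP the calculation gives -68.3 kcal/mol; the difference, 0.3 kcal/mol, is inside the margin; the rule aside, 2.2 kcal/mol separates the value at B3LYP-D3(BJ)/def2-SVP from the value at ωB97M-V/def2-TZVP.

How often such an estimate holds was counted on some computed cases of the class; for further cases it may hold less often.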